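Let us read the groups off the drawing on the board: `c1(C)cc2C(=CC(=O)C(c2c([c:5]1[O-:2])OC)=O)C(C)C.c1(F)ccc([CH2:8][Br:4])cc1>>c1c(ccc(F)c1)[CH2:8][O:2][c:5]1c(C)cc2C(=CC(=O)C(=O)c2c1OC)C(C)C.[Br-:4]`. O2 carries the formal negative charge and sits on ring carbon C5, whose two ring neighbours bear a methyl group and a methoxy group. C8 is a methylene carbon that bears Br4 and a phenyl ring with fluorine para to C8. The fused ring of the substrate carries an isopropyl group and two adjacent carbonyl groups. As drawn, the bond O2-C8 forms and the bond C8-Br4 breaks.

In kind, the step is a halide displacement at carbon by an aryloxide.

What might we make of these groups? The forecaster reasoned that delocalization of the charge on O2 into the dicarbonyl system would make a poor nucleophile. The forecaster thought that the flanking methyl and methoxy groups would twist the approach of O2. The forecaster expected both effects to raise the barrier above that of a simple phenoxide. The forecaster judged that the benzylic carbon would be an excellent electrophile and that bromide would be a good leaving group. The forecaster reasoned that a weak, stabilized nucleophile should give a somewhat late transition state. It expected a clearly stretched carbon-bromine bond and a moderately long forming oxygen-carbon bond.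

Let us turn to the optimised structures. On the reactant side we read a C8-Br4 distance of 1.98 Å at the reactant end. The saddle point has 2.02 Å for O2-C8 and 2.53 Å for C8-Br4 at the transition state. Take the distance to oxygen. The forecast of 2.00 Å for O2-C8 came out 0.02 Å too short. Now the distance to bromine. The forecast of 2.40 Å for C8-Br4 ended up 0.13 Å too short. The product side shows O2-C8 measuring 1.45 Å at the product end.

How far have the bonds changed at the transition state? GFN2-xTB yielded charges and Wiberg bond orders. We find a bond order of 0.31 for O2-C8 at the saddle, beside a bond order of 0.43 for C8-Br4. The ring carbon's bond to oxygen also deserves a look, and here we have a bond order of 1.32 for C5-O2. Which partner supplies the electrons? The substrate has given up charge at the transition state, and the fluorobenzyl bromide has taken up charge at the saddle point.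

That leaves the question of how high the step stands. Gas-phase free energy (low modes treated after Grimme, 298 K, 1 atm) is meant, measured from the two partners' complex, save where noted. Behind both energies and geometries stands the neural network potential OrbMol v2. The computation shows a 17.6 kcal/mol barrier for this step. The blind forecast of 15.0 kcal/mol for the barrier proved 2.6 kcal/mol too low. The barrier comes from a single starting conformer. The potential aims to copy ωB97M-V/def2-TZVPD.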